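The ring of five atoms in which the bonds change can be picked out of the reaction as drawn: `C[C:3](C#N)=[N+:1]=[N-:7].[CH2:9]=[S:2]>>C[C@@:3]1(C#N)[N:1]=[N:7][CH2:9][S:2]1`. As drawn, from left to right, this step is a 1,3-dipolar cycloaddition of a diazo compound to a thiocarbonyl group. Going round that ring, the atoms are C3, N1, N7, C9 and S2. The left-hand partner, `C[C:3](C#N)=[N+:1]=[N-:7]`, holds three of them in a chain: C3 is doubly bonded to N1, which carries the positive formal charge, and N1 is doubly bonded to the terminal N7, which carries the negative one. C3 also bears a methyl group and a cyano group, and these two groups stay outside the ring. The right-hand partner, `[CH2:9]=[S:2]`, supplies the other two ring atoms, C9 and S2, joined by a double bond, with two hydrogens on C9.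

Comparing the two sides, two bonds form: C3-S2 is one new bond and N7-C9 is the other. S2 ends up bonded to C3 and C9, and N7 to N1 and C9, so the ring as drawn has five members. In the drawn product, `C[C@@:3]1(C#N)[N:1]=[N:7][CH2:9][S:2]1`, C3-N1 drops to a single bond and S2-C9 drops to a single bond. C3 is now a ring carbon with four single bonds, and the formal charges on N1 and N7 are gone. The drawing shows which atoms end up bonded; the height of the path and the place of its transition state have to come from a calculation.

Unless something else is named, an energy here is an electronic energy at B3LYP-D3(BJ)/def2-SVP in the gas phase and a barrier is counted from the complex of the two partners. Charges are IAO charges and bond orders are Wiberg bond orders in the IAO basis. The path runs in one stage. At each point of that path, the two atom pairs to look at are C3 with S2 and N7 with C9. 25% into the stretch of the path in which the bonds change, the electronic energy at B3LYP-D3(BJ)/def2-SVP in the gas phase stands at 4.3 kcal/mol above the complex of the two partners; C3-S2 is 2.62 Å long (bond order 0.17), N7-C9 is 2.36 Å long (0.20).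

Where does the transition state lie? The transition state is reached at 39% of the stretch of the path in which the bonds change. How high does that saddle point stand? The calculation finds a 5.3 kcal/mol barrier in electronic energy above the complex of the two partners at B3LYP-D3(BJ)/def2-SVP in the gas phase. Beside it stands a 6.5 kcal/mol barrier in electronic energy above the complex of the two partners at ωB97M-V/def2-TZVP//B3LYP-D3(BJ)/def2-SVP in the gas phase. How far have the forming bonds come at the transition state, and is it early or late? Early or late is judged here by the bond orders: on average the two forming bonds have come 29% of their way at the transition state (early under 40%, late over 60%), which makes it early; the place on the way, in per cent of the stretch, is a second measure.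

The pairs C3 with S2 and N7 with C9 come up again on the far side of the saddle point. 76% into the stretch of the path in which the bonds change, the electronic energy at B3LYP-D3(BJ)/def2-SVP in the gas phase stands at 8.0 kcal/mol below the complex of the two partners; C3-S2 is 2.22 Å long (bond order 0.69), N7-C9 is 1.71 Å long (0.81). The path goes on beyond the point at 76% of that stretch: the energy there is still 17.1 kcal/mol above the minimum at the product end of the path. The step comes out with a -25.1 kcal/mol reaction energy in electronic energy between the minima at the two ends of the path at B3LYP-D3(BJ)/def2-SVP in the gas phase. On the same geometries the more reliable ωB97M-V/def2-TZVP gives this step a reaction energy of -33.7 kcal/mol.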